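Let me read the drawing. The alkyne `[CH:1]#[C:9]CC[Si](C)(C)C` ends in C1, which carries one hydrogen. Its inner carbon, C9, carries a chain of two methylene groups, and that chain ends in a trimethylsilyl group. So silicon stands two methylene groups away from C9. The partner is `C[S:7][OH:8]`. S7 carries a methyl group and O8, and O8 carries H8, the one hydrogen on that oxygen.

Now I write out the step: `C[Si](C)(C)CC[C:9]#[CH:1].C[S:7][OH:8]>>C[Si](C)(C)CC[C:9](=[CH2:1])[S@@:7](C)=[O:8]`

I go through it atom by atom. H8 leaves O8 and ends on C1, so O8-H8 breaks and C1-H8 forms. S7 ends on C9, so C9-S7 forms. That makes two bonds forming and one breaking. C1-C9 is drawn triple on the left and double on the right, and S7-O8 single on the left and double on the right. On the right, C1 carries two hydrogens, the former H8 among them, and S7 carries its methyl group, O8 and C9. The silyl chain and the methyl group on sulfur are drawn unchanged on both sides. Five atoms take part: C1, C9, S7, O8 and H8. I commit to that reading.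

The step drawn here, read from left to right, is a syn addition of a sulfenic acid to an alkyne over five centres, giving the vinyl sulfoxide.

Numbers come next, and I fix my terms. The level here is B3LYP-D3(BJ)/def2-SVP in the gas phase and the kind of energy electronic energy, save where another is named; a barrier is measured from the complex of the two partners. Bond orders are Wiberg bond orders in the IAO basis.

I watch H8 on its way from O8 to C1, and S7 on its way to C9. Once 50% of the stretch of the path in which the bonds change lies behind, the electronic energy at B3LYP-D3(BJ)/def2-SVP in the gas phase has come to 17.1 kcal/mol above the complex of the two partners; C1-H8 measures 1.50 Å (bond order 0.31), C9-S7 measures 2.40 Å (0.34), O8-H8 measures 1.11 Å (0.57).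

Where does the transition state lie? The transition state comes at 52% of the stretch of the path in which the bonds change.

How high does it stand? The calculation gives a 17.2 kcal/mol barrier in electronic energy above the complex of the two partners at B3LYP-D3(BJ)/def2-SVP in the gas phase. Beside it stands a 20.2 kcal/mol barrier in electronic energy above the complex of the two partners at ωB97M-V/def2-TZVP//B3LYP-D3(BJ)/def2-SVP in the gas phase.

How far have the three bonds come there, in bond order? The three forming and breaking bonds have made 40% of their change in bond order at the transition state, on average: by that measure (under 40% early, over 60% late) it is central; where it lies on the way, in per cent of the stretch, is another measure.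

Do O8-H8 and C1-H8 change together, or one after the other? Along the path O8-H8 and C1-H8 change together. I want each bond's own mark on the stretch. O8-H8 reaches half of its change at 54% of the stretch of the path in which the bonds change, and C1-H8 reaches half of its change at 55% of that stretch. For the third bond, C9-S7 reaches half of its change at 55% of that stretch.

At the transition state, which of O8-H8 and C1-H8 has come further? At the transition state, O8-H8 and C1-H8 are about equally far along.

I go on along the path and look again at C1-H8, O8-H8 and C9-S7. Once 73% of the stretch of the path in which the bonds change lies behind, the electronic energy at B3LYP-D3(BJ)/def2-SVP in the gas phase has come to 4.9 kcal/mol above the complex of the two partners; C1-H8 measures 1.12 Å (bond order 0.80), C9-S7 measures 2.25 Å (0.62), O8-H8 measures 1.66 Å (0.12).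

From the point at 73% of that stretch the energy has 20.7 kcal/mol yet to fall to the minimum at the product end of the path. The calculation puts the whole step at a reaction energy of -15.8 kcal/mol in electronic energy between the minima at the two ends of the path at B3LYP-D3(BJ)/def2-SVP in the gas phase. Oxidised sulfur needs a larger basis than def2-SVP. B3LYP-D3(BJ)/def2-SVP puts this step's reaction energy too high: on the same geometries ωB97M-V/def2-TZVP gives -23.3 kcal/mol.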